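The structure is `[c:7]1([O:2]C[C@H](CN2C(NC(C)(C)C2=O)=O)O)[c:3]([cH:9]ccc1)-[c:8]1[cH:4]ccc2ccc[cH:10][c:1]12`. At one end stands a five-membered ring with two nitrogens and two carbonyl groups, and the ring carbon between one carbonyl and the nitrogen that bears a hydrogen holds a pair of methyl groups. The nitrogen flanked by both carbonyls carries a three-carbon chain whose middle carbon is a stereocentre with a hydroxyl group. The chain ends at O2, which joins it to C7 of a benzene ring. Beside C7 lies C3, and from C3 a single bond runs to C8 of a naphthalene, at the position beside the ring fusion. That bond, C3-C8, is the moving part. Energies and geometries rest on the neural network potential OrbMol v2. Next to the axis, C7 bears an ether oxygen, C9 bears a hydrogen, C1 belongs to a fused ring and C4 bears a hydrogen. On the far ring of the naphthalene, H10 sits on the carbon bonded to C1. No bond forms or breaks: this is the passage of two joined aromatic rings through one plane. Which atoms meet on the way through, and how near do they come? Going through the plane brings C7 past C4 and C9 past C1. Only this passage was computed, not the one that brings C7 past C1. How far do the rings stand from the plane at each of the three points? The twist of one ring against the other moves from about 60° through 12° at the saddle to about 70°. At the saddle point the dihedral angle C7-C3-C8-C1 comes to 164°. On the edge where C7 faces C4, the closest contact at the transition state is O2···H4 at 1.99 Å. Where C9 passes C1, H9···H10 closes to 1.63 Å at the transition state. Does the axis give way, or the angle at C8? C3-C8 is 1.49 Å before the turn, 1.51 Å in the transition state and 1.49 Å after the turn. The angle C3-C8-C1 goes from 121° through 125° at the transition state to 121°. What does the crossing cost, and does either end lie below the other? The scale is gas-phase electronic energy, from the starting minimum, where nothing else is named. The path crosses a saddle point 18.8 kcal/mol above the start in electronic energy and carries a free energy barrier of 19.9 kcal/mol at 298 K (Grimme's treatment of low modes). The path started from one initial conformer. The end minus the start is 0.5 kcal/mol in electronic energy, too little to call one the lower. The free energy of the step at 298 K comes to 0.0 kcal/mol. The potential imitates ωB97M-V with def2-TZVPD.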